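The forecaster thought at once of a cycloaddition that closes both new bonds in one go. I follow that thought through before I touch any number.

What do the structures say? Partner A is `CC[c:1]1[cH:5][cH:2][cH:6]o1`, which bears C1, C2, C5 and C6, and partner B is `N#C[C:9]#[C:4]C#N`, which bears C4 and C9. The full change is `CC[c:1]1o[cH:6][cH:2][cH:5]1.N#C[C:9]#[C:4]C#N>>CC[C@:1]12O[C@H:6]([CH:2]=[CH:5]1)[C:4](C#N)=[C:9]2C#N`. Two bonds form, C1-C9 and C6-C4. C1 bears the ethyl group. C6 bears a hydrogen. Both sit next to the ring oxygen. C4 and C9 each bear a cyano group. In the product an oxygen bridge spans C1 and C6.

Now the forecaster's case for the barrier. The forecaster reasoned that the two cyano groups would pull the empty orbital of the alkyne down. It reasoned that the ethyl group and the ring oxygen would make the furan a willing diene. That pairing should ease the climb. Against it, the forecaster argued that the furan ring would give up its special stabilisation, and that the bridged skeleton would cost something too. The forecaster expected a further penalty in free energy for bringing two molecules into one. The barrier should come out middling on that reckoning.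

Next the lengths. The forecaster reasoned that the alkyne is symmetric, so any unevenness should come from the furan. It thought the ethyl group would enlarge the orbital coefficient at C6, and that it would make the approach at C1 harder. The forecaster therefore expected C6-C4 to be the tighter contact and C1-C9 the wider one. The difference should be visible but not extreme.

Then the position. The forecaster judged that the reaction should release only a moderate amount of energy. It concluded that the transition state should be central.

That is the forecast. I commit to it and go to the calculation.

Geometry comes before energy. The reacting atoms form a ring of six atoms at the saddle point. The optimised saddle point has C1-C9 measuring 2.23 Å at the transition state. On this length, the forecast of 2.35 Å for C1-C9 was 0.12 Å too long, which counts as a hit. I turn to the other contact and find C6-C4 measuring 2.07 Å. The forecast of 2.15 Å for C6-C4 was 0.08 Å too long, which counts as a hit.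

How far have the bonds come? I need a convention here: bond orders are Wiberg bond orders in the IAO basis and charges are IAO charges, at B3LYP-D3(BJ)/def2-SVP. By that count, C1-C9 has covered 35% of the way to its product bond order at the transition state, and C6-C4 has covered 45% of the way to its product bond order. For the pair, the two forming bonds have made 40% of their change in bond order on average. As to where the saddle point lies on the path, the blind forecast that the transition state would be central does not hold: this is an early transition state.

Where does the charge go? In the calculation, partner A has given up 0.32 e of charge at the transition state.

Now the height. One convention again: unless something else is named, an energy here is a free energy (harmonic, 1 M) at B3LYP-D3(BJ)/def2-TZVP on geometries from B3LYP-D3(BJ)/def2-SVP in the gas phase, and a barrier is counted from the separated molecules. I check the balance of the whole reaction and get a reaction energy in free energy (harmonic, 1 M) between the separate, relaxed molecules of the two sides at B3LYP-D3(BJ)/def2-TZVP//B3LYP-D3(BJ)/def2-SVP in the gas phase that comes to -1.2 kcal/mol. The climb itself is a barrier in free energy (harmonic, 1 M) above the separated molecules at B3LYP-D3(BJ)/def2-TZVP//B3LYP-D3(BJ)/def2-SVP in the gas phase that comes to 22.3 kcal/mol. Set against that figure, the blind forecast of 26.0 kcal/mol for the barrier in free energy (harmonic, 1 M) above the separated molecules at B3LYP-D3(BJ)/def2-TZVP//B3LYP-D3(BJ)/def2-SVP in the gas phase was 3.7 kcal/mol too high. On the same geometries the more reliable ωB97M-V/def2-TZVP gives this step a reaction energy of -11.0 kcal/mol in free energy.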